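`C[C:6](C)=[N:3][C@H:8](N)[O:2]O`

A: Start with the ring in which the bonds change: C6, N3, C8 and O2. At the saddle point these four reacting atoms form a ring of four atoms. The reactant is `C[C:6](C)=[N:3][C@H:8](N)[O:2]O`, the product `C[C:6](C)(/[N:3]=[CH:8]\N)[O:2]O`.

B: Walk me through the drawn structures.

A: In the reactant O2 is the inner oxygen of the hydroperoxy group and is bonded to C8, which also carries the amino group and one hydrogen. N3 links C8 to C6, and C6 bears two methyl groups. In the product the hydroperoxy group stands on C6.

B: Then which bonds change?

A: C6-O2 forms. C8-O2 breaks. C6-N3 drops to a single bond. C8-N3 rises to a double bond. The hydroperoxy group moves across N3 from one carbon to the other, and the double bond moves the opposite way.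

B: One bond forms and one breaks, in the same step. Where were the geometries found?

A: The saddle point and the minima on both sides were optimised at B3LYP-D3(BJ)/def2-SVP. Every other level is a single point on those geometries.

B: Then two questions stay open. How high is the barrier for this step, and how far does the number differ from level to level?

A: A convention comes ahead of any energy: unless something else is named, an energy here is an electronic energy at B3LYP-D3(BJ)/def2-SVP in the gas phase, and a barrier is counted from the minimum at the reactant end of the path.

B: Good. Now the barriers, level by level.

A: According to the calculations, the barrier in electronic energy above the minimum at the reactant end of the path in the gas phase, always with the saddle point and the minima on both sides as optimised at B3LYP-D3(BJ)/def2-SVP, comes to 40.5 kcal/mol at B3LYP-D3(BJ)/def2-SVP, 41.4 kcal/mol at B3LYP/def2-SVP, 49.9 kcal/mol at M06-2X/def2-TZVP and 46.5 kcal/mol at ωB97M-V/def2-TZVP.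

B: And the energy between the two minima? Begin with the geometry's own level.

A: There the computed result is a reaction energy in electronic energy between the minima at the two ends of the path at B3LYP-D3(BJ)/def2-SVP in the gas phase that comes to -10.8 kcal/mol. With the dispersion term left out, the step has a reaction energy in electronic energy between the minima at the two ends of the path at B3LYP/def2-SVP//B3LYP-D3(BJ)/def2-SVP in the gas phase that comes to -10.0 kcal/mol.

B: And the two remaining levels?

A: One of them yields a reaction energy in electronic energy between the minima at the two ends of the path at M06-2X/def2-TZVP//B3LYP-D3(BJ)/def2-SVP in the gas phase that comes to -9.0 kcal/mol. The other one yields a reaction energy in electronic energy between the minima at the two ends of the path at ωB97M-V/def2-TZVP//B3LYP-D3(BJ)/def2-SVP in the gas phase that comes to -8.6 kcal/mol.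

B: Back to the barrier. What does the dispersion term do to it?

A: For this saddle point, at B3LYP-D3(BJ)/def2-SVP, in electronic energy, the D3(BJ) dispersion term moves the barrier, counted from the minimum at the reactant end of the path, by 0.8 kcal/mol, which counts as about the same.

B: Now the shifts against the geometry's own level, in the same order of levels.

A: For this hydroperoxy shift, in electronic energy in the gas phase, the change from B3LYP-D3(BJ)/def2-SVP to M06-2X/def2-TZVP//B3LYP-D3(BJ)/def2-SVP raises the barrier, counted from the minimum at the reactant end of the path, by 9.4 kcal/mol.

B: And the remaining level?

A: For the same step, in electronic energy in the gas phase, the change from B3LYP-D3(BJ)/def2-SVP to ωB97M-V/def2-TZVP//B3LYP-D3(BJ)/def2-SVP raises the barrier, counted from the minimum at the reactant end of the path, by 5.9 kcal/mol.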